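`CO/[CH:1]=[CH:7]/[CH:3]=[CH:9]/COC/[CH:4]=[CH:8]/C(F)(F)F`

Two bonds have to be made, C1-C8 and C9-C4, and none has to be broken outright: `CO/[CH:1]=[CH:7]/[CH:3]=[CH:9]/COC/[CH:4]=[CH:8]/C(F)(F)F>>CO[C@H:1]1[CH:7]=[CH:3][C@H:9]2COC[C@H:4]2[C@@H:8]1C(F)(F)F`. The step drawn here, read from left to right, is an intramolecular Diels-Alder reaction.

The starting material is a single open chain with no ring in it. The diene runs through C1, C7, C3 and C9, with double bonds between C1 and C7 and between C3 and C9, and a single bond between C7 and C3. Both of these double bonds are trans as drawn. C1 carries the methoxy group and one hydrogen, and C7 and C3 carry one hydrogen each. C9 carries one hydrogen and the start of the link: a methylene, an ether oxygen and a second methylene, which ends at C4. C4 and C8 are the two carbons of the third double bond, also trans as drawn. C4 carries that second methylene and one hydrogen, and C8 carries the trifluoromethyl group and one hydrogen.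

C1-C8 forms between the diene end with the methoxy group and the alkene carbon with the trifluoromethyl group. C9-C4 forms between the two carbons that hold the link. C7-C3 rises to a double bond, while C1-C7, C3-C9 and C8-C4 each drop to a single bond.

The product has two new rings sharing the C9-C4 bond. One is a six-membered carbocycle with its one double bond at C7-C3. The other is a five-membered ring that holds the ether oxygen and both methylenes. The methoxy group on C1 and the trifluoromethyl group on C8 now stand on neighbouring ring carbons, and the drawn product has four specified stereocentres, at C1, C9, C4 and C8.

B3LYP-D3(BJ)/def2-SVP, gas phase, for energies, geometries and harmonic frequencies alike; in this class one molecule passes through the saddle point, and both barriers count from the reactant at its lowest located minimum. Vibrations keep half a quantum each even at absolute zero: the zero-point energy; its change on the way to the saddle point goes into the barrier. The barrier goes from 21.2 kcal/mol in electronic energy to 21.7 kcal/mol with zero-point energy: by +0.5 kcal/mol. Over 338 counted reactions of the class: a median of +0.8 kcal/mol, +0.4 kcal/mol to +1.1 kcal/mol for four in five. For a further reaction of the class: its electronic barrier plus 0.8 kcal/mol, margin 0.4 kcal/mol: enough in at least four of five counted reactions. For this reaction the sum is 22.0 kcal/mol, the computed barrier 21.7 kcal/mol: a gap of 0.3 kcal/mol, inside the margin.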